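`Br/[CH:9]=[CH:6]/[CH:8]=[CH2:1].O=C1C[C:4](=[CH2:2])C(=O)O1>>O=C1C[C@@:4]2(C(=O)O1)[C@H:9](Br)[CH:6]=[CH:8][CH2:1][CH2:2]2`

`C/[CH:9]=[CH:6]/[CH:8]=[CH2:1].O=C1C[C:4](=[CH2:2])C(=O)O1>>C[C@H:9]1[CH:6]=[CH:8][CH2:1][CH2:2][C@:4]12CC(=O)OC2=O`

Read from left to right, both reactions drawn here are of one class: each is a Diels-Alder reaction.

Same in both: the dienophile, a five-membered cyclic anhydride with C4 in the ring and an exocyclic methylene carbon, C2, double-bonded to it. C4 has a ring carbonyl on one side and a ring methylene on the other. Same too: the four-carbon diene backbone, running C1, C8, C6, C9, with double bonds between C1 and C8 and between C6 and C9, and C1 a bare methylene end. In both reactions two bonds form, C1-C2 and C9-C4; no bond breaks as drawn. C1-C8, C6-C9 and C2-C4 each drop to a single bond, and C8-C6 rises to a double bond. One group changes: C9 carries a bromine atom in the bromo member and a methyl group in the methyl member. That group sits directly on an atom that gains a bond. Each product is a cyclohexene ring made of C1, C2, C4, C9, C6 and C8, with its double bond between C6 and C8. C4 is now a spiro centre shared with the intact anhydride ring, and C9, next to it, bears the bromine or the methyl.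

For either member a barrier is the height above the separated molecules; both levels use one set of geometries, optimised at B3LYP-D3(BJ)/def2-SVP; gaps of 1.0 kcal/mol or less are left uncalled; electronic energy and the gas phase apply to every barrier here.

At B3LYP-D3(BJ)/def2-SVP the barrier is 8.5 kcal/mol for the bromo member and 7.6 kcal/mol for the methyl member, a gap of 0.9 kcal/mol: too close to call.

At ωB97M-V/def2-TZVP, the bromo member has a barrier of 16.3 kcal/mol and the methyl member one of 15.0 kcal/mol: the two lie 1.3 kcal/mol apart, and the methyl member has the lower barrier.

The change from B3LYP-D3(BJ)/def2-SVP to ωB97M-V/def2-TZVP moves the bromo member's barrier by +7.8 kcal/mol and the methyl member's by +7.4 kcal/mol; the gap, the methyl member's barrier less the bromo member's, goes from -0.9 kcal/mol to -1.3 kcal/mol: a move of 0.4 kcal/mol.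

Across 3,504 counted pairs of 3,747 reactions in this class, a gap moves by 0.4 kcal/mol in the median where a barrier moves by 6.8 kcal/mol (sizes alone), and by 0.8 kcal/mol or less in eight pairs of ten; of the 2,050 pairs whose gap is called at B3LYP-D3(BJ)/def2-SVP, the order at ωB97M-V/def2-TZVP is the same in 1,708, the reverse in 3 and too close to call in 339; the count takes in this pair too.

Where a further pair of the class comes in, the estimate of the gap at ωB97M-V/def2-TZVP is the gap at B3LYP-D3(BJ)/def2-SVP, to within 0.8 kcal/mol in eight cases of ten; against a gap's 0.4 kcal/mol, a barrier's own median move is 6.8 kcal/mol: twice as much or more; these numbers leave aside how near either level comes to the truth.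

With 0.4 kcal/mol, the move of this pair's gap lies within the allowance of 0.8 kcal/mol; the order of the two is too close to call at B3LYP-D3(BJ)/def2-SVP and called at ωB97M-V/def2-TZVP, with the methyl member the lower.

How often such an estimate holds was counted on some computed cases of the class; for further cases it may hold less often.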